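Which bonds change in the step `Cc1cc[c:1]([O:5]/[CH:3]=[N:8]/c2ccccc2)cc1>>Cc1cc[c:1]([N:8](c2ccccc2)[CH:3]=[O:5])cc1`, and how high is its barrier?

C1-N8 has to be made and C1-O5 has to be broken. These two bonds share the ring carbon C1, and they are the core of the answer. In the reactant C1 belongs to the aryl ring that carries the methyl group, and it is bonded to the oxygen O5. In the product the same carbon is bonded to the nitrogen N8. The aryl group has therefore travelled from oxygen to nitrogen, across the three-atom chain of O5, C3 and N8.

That chain has to change as well. In the reactant O5-C3 is drawn as a single bond and C3-N8 as a double bond. Once C1 has left it, O5 is bonded to C3 alone, and O5-C3 rises to a double bond. Once C1 has arrived there, N8 carries three single bonds, to C1, to C3 and to the phenyl ring, and C3-N8 drops to a single bond. C3 keeps its hydrogen on both sides and ends as the carbon of a formyl group. The product is a formamide whose nitrogen bears two aryl groups.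

The count is short: one bond forms, one bond breaks and two bonds change their order, all in the same step and all among four atoms. The methyl group and the phenyl ring appear unchanged on both sides, and neither side carries a formal charge.

Each number in a solvent rests on single points at the gas-phase geometries, in electronic energy at B3LYP-D3(BJ)/def2-SVP, and is set against the gas phase; the barrier is counted from the minimum at the reactant end of the path; up to 0.5 kcal/mol counts as about the same.

The calculation finds a barrier of 45.2 kcal/mol in the gas phase for this step.

With the conductor-like model, acetonitrile lowers the barrier by 2.0 kcal/mol; toluene lowers it by 1.1 kcal/mol.

With SMD, acetonitrile lowers the barrier by 2.3 kcal/mol; toluene lowers it by 1.2 kcal/mol.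

Which of the two continuum models is used, the conductor-like one or SMD, moves the barrier by no more than 0.5 kcal/mol for either solvent.

The charges are IAO charges.

The labelled atoms are, as drawn, the ring carbon C1, the oxygen O5, the formyl carbon C3 and the nitrogen N8, and at them C1-N8 forms, C1-O5 breaks, O5-C3 rises to a double bond and C3-N8 drops to a single bond.

The labelled atoms bear 0.11 e more charge, whatever its sign, at the transition state than at the reactant end of the path.

Take 100 steps computed alike whose labelled atoms bear over 0.10 e more charge, signs aside, at the transition state: acetonitrile in the conductor-like model lowers the barrier in 64 of them, leaves it about the same in 20 and raises it in 16; this step is among the 64 with the lower barrier; in SMD acetonitrile lowers this step's barrier.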